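`C[C:10](=[O:4])[C:7](C(F)F)=[C:5]=[O:3].[CH2:8]=[O:9]`

A methyl group sits on C10 and a difluoromethyl group on C7, each next to a reacting atom, in `C[C:10](=[O:4])[C:7](C(F)F)=[C:5]=[O:3].[CH2:8]=[O:9]>>C[C:10]1=[C:7](C(F)F)[C:5](=[O:3])[O:9][CH2:8][O:4]1`. The step drawn here, read from left to right, is a [4+2] cycloaddition of an alpha-oxoketene with a carbonyl compound to a 1,3-dioxin-4-one. On the left, `C[C:10](=[O:4])[C:7](C(F)F)=[C:5]=[O:3]` is the alpha-oxoketene: its ketene unit runs from O3 through C5 to C7, and C7 is bonded to the ketone carbon C10, which holds O4. The partner on the left, `[CH2:8]=[O:9]`, is formaldehyde, the smallest possible carbonyl compound, and its carbon C8 bears only hydrogens beyond O9. On the right stands one molecule, `C[C:10]1=[C:7](C(F)F)[C:5](=[O:3])[O:9][CH2:8][O:4]1`, with a six-membered ring made of C10, C7, C5, O9, C8 and O4. Two bonds form. O4-C8 joins the ketone oxygen to the formaldehyde carbon, and C5-O9 joins the central ketene carbon to the formaldehyde oxygen. No pair of bonded atoms comes apart in the drawing. C8-O9 drops to a single bond, and C8 becomes a methylene link between two ring oxygens. O4-C10 drops to a single bond as well, and C7-C5 does the same, which ends the ketene unit and leaves C5 as the carbonyl carbon of a cyclic ester. C10-C7 rises to a double bond, and this ring double bond carries the methyl group at C10 and the difluoromethyl group at C7. For both reaction energies the reactant side's energy is taken off the product side's: a difference between the separate, relaxed molecules of the two sides; throughout this class two molecules become one; geometries, harmonic frequencies and energies are all computed at B3LYP-D3(BJ)/def2-SVP in the gas phase. This step's reaction energy: -38.6 kcal/mol in electronic energy, -32.0 kcal/mol with zero-point energy; the correction is +6.6 kcal/mol. Zero-point energy is what vibrations hold even at absolute zero; one molecule made from two has more vibrations than the two had together. Across all classes, over 22,029 computed steps in which two molecules become one (none larger than 28 non-hydrogen atoms), the corrections centre on a median of +4.5 kcal/mol, with four in five between +3.4 kcal/mol and +5.6 kcal/mol; where no class is known, add 4.5 kcal/mol to the electronic reaction energy and keep a margin of 1.1 kcal/mol. That count is mostly of cycloadditions, though, and a whole class of any kind can lie outside its margin. Within the class, over 473 counted steps, the correction has its median at +5.1 kcal/mol; +4.4 kcal/mol to +6.4 kcal/mol holds four of five; the step told here stands over that range. For a further step of the class: add 5.1 kcal/mol to its electronic reaction energy to obtain the one with zero-point energy; margin 1.3 kcal/mol (how far that range reaches from its median); what the margin covers is the correction's spread, not the error of a reaction energy. Here the rule by the count of molecules yields -34.1 kcal/mol and the calculation -32.0 kcal/mol: a gap of 2.1 kcal/mol, outside that rule's margin of 1.1 kcal/mol. The class's rule, worked likewise: -38.6 kcal/mol plus 5.1 kcal/mol gives -33.5 kcal/mol, 1.5 kcal/mol from the computed -32.0 kcal/mol, outside the class's margin of 1.3 kcal/mol; the nearer estimate is the class's.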